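In the reaction as drawn, `c1coc([C:8]#[N+:1][N-:7][CH:4]=[CH2:3])n1>>c1coc([C:8]2=[N:1][N:7]=[CH:4][CH2:3]2)n1`, an oxazole ring sits on C8 and a vinyl group on N7. The step drawn here, read from left to right, is a 1,5-electrocyclisation of an N-vinyl nitrile imine. The reactant is an open chain of five atoms, C8, N1, N7, C4 and C3, capped at one end by the oxazole ring. C8 carries that ring and no hydrogen, and its link to N1 is drawn as a triple bond. N1 bears the formal positive charge and N7 the formal negative charge, and the two nitrogens are joined by a single line. N7 holds the vinyl group through C4, which bears one hydrogen; C3, the other end of the chain, is a methylene end with two hydrogens, joined to C4 by a double bond. The carbon of the oxazole ring attached to C8 stands between the ring oxygen and the ring nitrogen. The two ends of the chain are C8 and C3, and these are the atoms that meet. C8-C3 forms, closing the chain into a ring. In the same step N7-C4 rises to a double bond, C4-C3 drops to a single bond, and C8-N1 goes from the drawn triple bond to a double bond. The product, `[CH:4]1=[N:7][N:1]=[C:8](c2ncco2)[CH2:3]1`, is a neutral five-membered ring of C8, N1, N7, C4 and C3: C8 now bears the oxazole ring and a new bond to C3, and C3 is a ring methylene between C8 and C4. Geometries from B3LYP-D3(BJ)/def2-SVP; on them electronic energies in the gas phase, barriers from the reactant at its lowest located minimum. This step's barrier reads 17.4 kcal/mol at B3LYP-D3(BJ)/def2-SVP and 13.2 kcal/mol at ωB97M-V/def2-TZVP, a move by -4.2 kcal/mol. Over 99 steps of the class, computed alike, that change has a median of -3.3 kcal/mol; its middle eight tenths run from -4.6 kcal/mol to -2.9 kcal/mol: this step lies inside that span. Add the class's median to a barrier at B3LYP-D3(BJ)/def2-SVP: in eight of ten or more of these steps the sum lay within 1.3 kcal/mol of the barrier at ωB97M-V/def2-TZVP; on a next step of the class allow for as much. This step's own sum, 14.1 kcal/mol, misses its barrier at ωB97M-V/def2-TZVP by 0.9 kcal/mol: within the allowance; with nothing added the two barriers lie 4.2 kcal/mol apart; this step is one of the 99 steps counted.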